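First thought on seeing `c1c(CNc2c(-c3[c:5](O)[cH:1][cH:7]cc3)nc3cnccn32)cccc1.[CH3:8]>>c1(C2[C:5](O)[C@H:1]([CH3:8])[CH:7]=CC=2)nc2n(c1NCc1ccccc1)ccnc2`: the forecaster reasoned that the ring would give up its aromatic character and get a carbon-carbon sigma bond in exchange. The forecaster expected that trade to give an early transition state. The forecaster pictured the unpaired electron of the product spread over C5, C7 and the ring carbon para to C1. It reasoned that the hydroxyl group on C5 should give some stabilisation. The forecaster judged the methyl radical close to neutral, so polar effects should be small. The forecaster thought the heteroaryl group would sit on a nodal position and offer little conjugative help. The forecaster assumed easy access to C1 with only hydrogen on that carbon. From all this the electronic barrier was expected to lie near that of methyl addition to benzene, or slightly below it. It reasoned that joining two separated species into one should add a free-energy charge from lost translational and rotational entropy. The forecaster reasoned that these two parts would make up its barrier. The forecaster expected the forming C1-C8 bond to stay long at an early transition state.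

As drawn, the step is an addition of a small carbon radical to a ring carbon of a six-membered aromatic ring.

Reading the drawing plainly: in the reactant C1 is a ring carbon bearing hydrogen, bonded to C5 and C7. C5 bears the hydroxyl group. In the product C1 also bears the methyl carbon C8. C1-C8 is the new bond, and C5-C1 and C1-C7 drop to single bonds.

Now the calculation. The measure is gas-phase free energy (Grimme's treatment of low modes, at 298 K and 1 atm), from the separate molecules. The structures and energies are those of a neural network potential named OrbMol v2.

This step carries a 20.1 kcal/mol barrier. The blind forecast of 17.5 kcal/mol for the barrier came out 2.6 kcal/mol too low. For the overall change there is a -4.9 kcal/mol reaction energy, between the separate, relaxed molecules of the two sides. A single starting conformer underlies the barrier.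

Geometry next, with the ring bonds around the attacked carbon. One of them shows C5-C1 of length 1.39 Å at the path's reactant end, C5-C1 at 1.42 Å in the transition state and C5-C1 at 1.50 Å at the product end of the path. Its neighbour on the other side of that carbon shows a C1-C7 length of 1.38 Å at the path's reactant end, C1-C7 at 1.40 Å at the saddle point and C1-C7 at 1.49 Å in the path's last minimum. The new bond itself shows C1-C8 measuring 1.54 Å in the path's last minimum and C1-C8 at 2.20 Å at the transition state. The guess of 2.29 Å for C1-C8 turned out 0.09 Å too long. The potential mimics ωB97M-V/def2-TZVPD. The energy of the separated reactants was raised by four tenths of a kcal/mol, a shift fitted to DFT on like steps.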